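`C/[N:4]=[N+:8](\C)[N-:6]c1ccccc1F.Cl[C:3]#[CH:1]>>C[N:4]1[N:8](C)[N:6](c2ccccc2F)[C:3](Cl)=[CH:1]1`

`C/[N:4]=[N+:8](\C)[N-:6]c1c(F)c(F)c(F)c(F)c1F.Cl[C:3]#[CH:1]>>C[N:4]1[N:8](C)[N:6](c2c(F)c(F)c(F)c(F)c2F)[C:3](Cl)=[CH:1]1`

The two reactions shown share their class: either one, taken from left to right as drawn, is a 1,3-dipolar cycloaddition of an azimine to an alkyne.

Same in both reactions: the left-hand side holds an azimine, a chain of three nitrogens N4, N8 and N6 with a methyl group on N4 and another on N8, plus chloroacetylene, whose triple bond joins C1, carrying hydrogen, to C3, carrying chlorine. The chain is drawn with a double bond N4-N8, a formal plus charge on N8 and a formal minus charge on N6. The right-hand side of each reaction is one molecule, a five-membered ring of N4, N8, N6, C3 and C1, drawn with no formal charges. Two bonds form, N4-C1 and N6-C3, and they close that ring. N4-N8 drops to a single bond. C1-C3 is a triple bond on the left and a double bond on the right. No connection between two labelled atoms is gone outright.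

The one group that changes is the fluorinated benzene ring on N6. In the 2-fluorophenyl member, that ring has a single fluorine, on a ring carbon next to the carbon bound to N6. In the pentafluorophenyl member, all five of the remaining ring carbons carry fluorine. On both sides of both reactions, the ring is bound directly to N6, an atom with a new bond on the right.

At neither level is a structure relaxed again: reactants and products stand as optimised at B3LYP-D3(BJ)/def2-SVP; lower means more negative or less positive, and a lower member is named only where the two differ by more than 1.0 kcal/mol; the reaction energies compared are electronic ones, for the gas phase; both reaction energies are defined alike: the difference between the separate, relaxed molecules of the two sides, with the left-hand side subtracted.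

At B3LYP-D3(BJ)/def2-SVP, -61.5 kcal/mol is computed as the reaction energy of the 2-fluorophenyl member, -59.0 kcal/mol as that of the pentafluorophenyl member; the 2-fluorophenyl member's reaction energy is the lower of the two, by 2.5 kcal/mol.

At B3LYP-D3(BJ)/def2-TZVP the reaction energy of the 2-fluorophenyl member is -52.9 kcal/mol and that of the pentafluorophenyl member -49.5 kcal/mol; the difference comes to 3.4 kcal/mol, and the lower value belongs to the 2-fluorophenyl member.

On paper, the pentafluorophenyl member's reaction forwards and the 2-fluorophenyl member's backwards add up to an exchange, whose energy is the pentafluorophenyl member's reaction energy less the 2-fluorophenyl member's.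

The shifts from B3LYP-D3(BJ)/def2-SVP to B3LYP-D3(BJ)/def2-TZVP are +8.6 kcal/mol (the 2-fluorophenyl member) and +9.5 kcal/mol (the pentafluorophenyl member); the difference between the two changes by 0.9 kcal/mol, from +2.5 kcal/mol to +3.4 kcal/mol.

From 390 reactions of this class 590 pairs were formed and counted: a pair's difference changes by a median of 1.1 kcal/mol, against 9.5 kcal/mol for a reaction energy alone, both as sizes; in eight pairs out of ten the change is 1.8 kcal/mol or less; ranking is possible at B3LYP-D3(BJ)/def2-SVP for 463 pairs: at B3LYP-D3(BJ)/def2-TZVP the ranking comes out the same in 425, opposite in none, too close to call in 38; this pair was itself counted for the class.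

If a pair is a new one of this class, estimate the difference at B3LYP-D3(BJ)/def2-TZVP by the one at B3LYP-D3(BJ)/def2-SVP; eight times out of ten the two lie within 1.8 kcal/mol; in 425 of the 463 ranked pairs the lower member stays the same; one reaction energy alone shifts by 9.5 kcal/mol in the median, at least double the 1.1 kcal/mol of a difference; the 1.8 kcal/mol reflects how the differences scatter, not how accurate either level is.

The rule, applied to this pair, misses by 0.9 kcal/mol, within the 1.8 kcal/mol allowed; and the 2-fluorophenyl member keeps the lower reaction energy from B3LYP-D3(BJ)/def2-SVP to B3LYP-D3(BJ)/def2-TZVP.

How often such an estimate holds was counted on some computed cases of the class; for further cases it may hold less often.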